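Look at the starting material, `C/[CH:6]=[CH:5]/[C:3](N)=[CH2:8]`, and read off what sits where. You have a chain of four reacting carbons: C8, C3, C5, C6. C8 is a methylene end. C3 carries an amino group. C5 carries only a hydrogen, and C6 carries a methyl group. Now look at the product, `C[C@H:6]1[CH2:8][C:3](N)=[CH:5]1`. The same four carbons make up a ring of four atoms, and C6, still bearing its methyl group, has become a stereocentre.

Which bonds must change? The bond C6-C8 forms, and that closes the ring. The bond C3-C8 drops to a single bond, and so does C5-C6. The bond C3-C5 rises to a double bond. Nothing breaks outright, and the amino group ends up on the one double bond that remains.

What would you say about this step from the drawings alone? A forecaster who saw only the structures reasoned that the small ring and the lost conjugation should make the closure costly in energy. From that cost it expected a transition state lying toward the product side. The forecaster thought the amino group might ease the closure slightly, and it thought the methyl group would matter little for the barrier. The forecaster pictured a pericyclic motion with a single barrier, and it expected the path to run down from the top without any intermediate or hidden second stage.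

Now walk along the path. Two conventions come before the numbers. On energies, what follows is electronic energy at B3LYP-D3(BJ)/def2-SVP in the gas phase wherever nothing else is named, with each barrier counted from the minimum at the reactant end of the path. On bonding, by bond order is meant the Wiberg bond order in the IAO basis.

Keep your eye on the two chain ends, C6 and C8. The calculation finds that 27% into the stretch of the path in which the bonds change, the electronic energy at B3LYP-D3(BJ)/def2-SVP in the gas phase stands at 29.3 kcal/mol above the minimum at the reactant end of the path; C6-C8 is 2.43 Å long (bond order 0.21).

How high is the top of the path? The calculation gives a 40.1 kcal/mol barrier in electronic energy above the minimum at the reactant end of the path at B3LYP-D3(BJ)/def2-SVP in the gas phase. On the same geometry it gives a 40.8 kcal/mol barrier in electronic energy above the minimum at the reactant end of the path at ωB97M-V/def2-TZVP//B3LYP-D3(BJ)/def2-SVP in the gas phase. As for the height, the blind forecast of 40.0 kcal/mol for the barrier in electronic energy above the minimum at the reactant end of the path at B3LYP-D3(BJ)/def2-SVP in the gas phase came out 0.1 kcal/mol too low, which counts as a hit.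

Where along the bond changes does that top stand? By the calculation, the transition state lies at 58% of the stretch of the path in which the bonds change. On its position, the blind forecast that the transition state would be late does not hold: judged by how far the bond changes have come, the transition state is central.

Go on past the top and watch the same pair of atoms to the end of the stretch. The calculation finds that 100% into the stretch of the path in which the bonds change, the electronic energy at B3LYP-D3(BJ)/def2-SVP in the gas phase stands at 21.5 kcal/mol above the minimum at the reactant end of the path; C6-C8 is 1.76 Å long (bond order 0.92).

Does anything interrupt the way between the two ends? On the course of the path, the blind forecast that the path would run in one stage holds: the path runs in one stage.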